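Notes to self, same saddle point at several levels. What sits on the reacting atoms, read off the drawing `O=C1CC[N+:1](=[CH2:7])[N-:3]1.COC[N:6]=[CH2:2]>>COC[N:6]1[N:3]2C(=O)CC[N:1]2[CH2:7][CH2:2]1`: in the left-hand molecule, N3 carries the formal negative charge and is bonded to the ring's carbonyl carbon and to N1. N1 carries the formal positive charge; besides N3 it holds a ring methylene and, by a double bond, the methylene end C7. Two ring methylene groups link N1 to the carbonyl carbon. In the other molecule, N6 bears the methoxymethyl group and is double-bonded to the methylene end C2.

Matching up the ends: C7-C2 forms and N3-N6 forms, two new bonds. C7-N1 drops to a single bond, and C2-N6 drops to a single bond as well. On the right-hand side, N3 holds the carbonyl carbon, N1 and N6, and the methoxymethyl group stays on N6. The product has two five-membered rings sharing one nitrogen-nitrogen bond. As drawn, from left to right, this step is a 1,3-dipolar cycloaddition of an azomethine imine to an imine. This way round is computed here as a rival to the other one; whether partners of these two kinds take it in an experiment is not said here.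

In the calculation, the saddle point and the minima on both sides were optimised at B3LYP-D3(BJ)/def2-SVP in gas phase, and the transition state has endo shape. Every other level in these notes is a single point on those structures. What do I want to pin down? How high is the barrier at each level? What does the reaction energy come to at each? And how far does each single-point level stand from the geometry's own? Convention for these notes: energies are given in electronic energy at B3LYP-D3(BJ)/def2-SVP in the gas phase, unless something else is named, and a barrier is counted from the separated molecules.

To start from, the calculation gives a barrier of 7.2 kcal/mol in electronic energy above the separated molecules at B3LYP-D3(BJ)/def2-SVP in the gas phase. Next in my list stands a barrier of 13.9 kcal/mol in electronic energy above the separated molecules at B3LYP-D3(BJ)/def2-TZVP//B3LYP-D3(BJ)/def2-SVP in the gas phase. Then, with another functional name on the same basis set name, comes a barrier of 11.4 kcal/mol in electronic energy above the separated molecules at PBE0-D3(BJ)/def2-TZVP//B3LYP-D3(BJ)/def2-SVP in the gas phase. The last entry is a barrier of 12.5 kcal/mol in electronic energy above the separated molecules at M06-2X/6-311+G(d,p)//B3LYP-D3(BJ)/def2-SVP in the gas phase.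

Now the two sides of the step, in the same order of levels. The calculation has a reaction energy in electronic energy between the separate, relaxed molecules of the two sides at B3LYP-D3(BJ)/def2-SVP in the gas phase that comes to -19.6 kcal/mol. The next entry is a reaction energy in electronic energy between the separate, relaxed molecules of the two sides at B3LYP-D3(BJ)/def2-TZVP//B3LYP-D3(BJ)/def2-SVP in the gas phase that comes to -10.5 kcal/mol. After it I note a reaction energy in electronic energy between the separate, relaxed molecules of the two sides at PBE0-D3(BJ)/def2-TZVP//B3LYP-D3(BJ)/def2-SVP in the gas phase that comes to -20.8 kcal/mol. The list closes with a reaction energy in electronic energy between the separate, relaxed molecules of the two sides at M06-2X/6-311+G(d,p)//B3LYP-D3(BJ)/def2-SVP in the gas phase that comes to -20.7 kcal/mol.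

Now the shifts, level by level, in that order again. For the first single point, in electronic energy in the gas phase, the change from B3LYP-D3(BJ)/def2-SVP to B3LYP-D3(BJ)/def2-TZVP//B3LYP-D3(BJ)/def2-SVP raises the barrier, counted from the separated molecules, by 6.7 kcal/mol. For the second, in electronic energy in the gas phase, the change from B3LYP-D3(BJ)/def2-SVP to PBE0-D3(BJ)/def2-TZVP//B3LYP-D3(BJ)/def2-SVP raises the barrier, counted from the separated molecules, by 4.2 kcal/mol. And for the third, in electronic energy in the gas phase, the change from B3LYP-D3(BJ)/def2-SVP to M06-2X/6-311+G(d,p)//B3LYP-D3(BJ)/def2-SVP raises the barrier, counted from the separated molecules, by 5.3 kcal/mol.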